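In `[CH:2]#[C:1][CH2:7][N@@+:5](C)([O-:6])c1cccc(OC)c1` the nitrogen N5 carries four groups: a methyl group, an aryl ring with a methoxy group in the meta position, the oxygen O6, and a three-carbon chain attached through its methylene carbon C7. N5 bears a formal positive charge and O6 a formal negative charge. Next to C7 stands the alkyne carbon C1, triply bonded to the terminal carbon C2, which carries one hydrogen. The step as drawn is `COc1cccc([N@@+:5](C)([CH2:7][C:1]#[CH:2])[O-:6])c1>>COc1cccc([N:5](C)[O:6][CH:2]=[C:1]=[CH2:7])c1`.

The step drawn here, read from left to right, is a [2,3] shift of propargylamine N-oxides to O-allenyl hydroxylamines.

Two bonds are drawn to change: C2-O6 forms and C7-N5 breaks. Along the chain, C1-C7 rises to a double bond and C2-C1 drops to a double bond, leaving the allene C2, C1, C7. In the product N5 keeps its methyl group and aryl ring, and O6 links N5 to C2. The drawing leaves several questions open. How far apart are the reacting atoms at the saddle point? Which of the two bonds has come further there? What happens to the charges on the atoms that change partners?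

The optimised saddle point has C2-O6 at 2.60 Å and C7-N5 at 2.06 Å at the transition state. The two ends of the path supply the reference lengths, C7-N5 measuring 1.54 Å at the reactant end of the path and C2-O6 measuring 1.39 Å at the product end of the path. By bond order is meant the Wiberg bond order in the IAO basis, by charge the IAO charge, at B3LYP-D3(BJ)/def2-SVP. In these terms the transition state has C2-O6 with a bond order of 0.13 at the transition state and C7-N5 with a bond order of 0.43. C2-O6 has covered 12% of the way to its product bond order, and C7-N5 has covered 52% of the way to its product bond order. C7-N5 is further along than C2-O6 at the transition state. Along the chain, the same structure has C1-C7 with a bond order of 1.30 at the transition state and C2-C1 with a bond order of 2.64. The two forming and breaking bonds have made 32% of their change in bond order on average, and the transition state is early. This geometry carries a synchronicity of 0.39 at the transition state.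

On the oxygen, the calculation places a charge of -0.69 e on O6 at the reactant end of the path beside a charge of -0.49 e on O6 at the transition state. The departing methylene carbon has a charge of -0.16 e on C7 at the reactant end of the path beside a charge of -0.28 e on C7 at the transition state.

Which bond carries the motion across the saddle point? The mode has a single imaginary frequency of 103i cm-1, and of the stretching of the two forming and breaking bonds in the imaginary mode, C2-O6 makes up 80%.

How high is the climb, and where does the step end? The setting, unless another is named: enthalpy, ωB97M-V/def2-TZVP//B3LYP-D3(BJ)/def2-SVP, the gas phase, with a barrier measured from the minimum at the reactant end of the path. The calculation gives a 19.3 kcal/mol barrier at ωB97M-V/def2-TZVP//B3LYP-D3(BJ)/def2-SVP in the gas phase, in enthalpy, above the minimum at the reactant end of the path. The step closes with a reaction energy of -18.7 kcal/mol at ωB97M-V/def2-TZVP//B3LYP-D3(BJ)/def2-SVP in the gas phase, in enthalpy, between the minima at the two ends of the path.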